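`CC[C@@H]1[C@@H](C)[C@@H:3]2[N:1]=[N:6][C@H:7]1[CH:9]=[N:4]2`

I look at the drawing. C3 and C7 are the two bridgeheads. A carbon bearing a methyl group sits next to C3, a carbon bearing an ethyl group sits next to C7, and those two carbons are bonded to each other. N1 and N6 form the azo bridge. N4 hangs on C3 and C9 hangs on C7, and that pair makes the imine bridge.

I write the step out: `CC[C@@H]1[C@@H](C)[C@@H:3]2[N:1]=[N:6][C@H:7]1[CH:9]=[N:4]2>>CC[C@@H]1[C@@H](C)[CH:3]=[N:4][CH:9]=[CH:7]1.[N:6]#[N:1]`.

As drawn, from left to right, this step is a retro-Diels-Alder loss of dinitrogen from the bridged adduct of an azine and an alkene or allene.

C7-N6 and N1-C3 break. N6-N1 rises to a triple bond and leaves as dinitrogen. C3-N4 rises to a double bond, C7-C9 rises to a double bond, and N4-C9 drops to a single bond. The drawn product ring has six atoms.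

How high should the climb be? The forecaster reasoned that the climb should be easy because dinitrogen would be an extremely stable product and the new alkene would be conjugated with an imine. It expected the bridgeheads to find relief as the two carbon-nitrogen bonds stretched. And the overall energy change? The forecaster reasoned that two weak carbon-nitrogen single bonds and a nitrogen-nitrogen double bond would be traded for a nitrogen-nitrogen triple bond and two new pi bonds, a tally that mistakenly leaves out the loss of the N4-C9 pi bond. It expected a strongly exothermic step.

I fix my terms now: unless something else is named, an energy here is an electronic energy at ωB97M-V/def2-TZVP on geometries from B3LYP-D3(BJ)/def2-SVP in the gas phase and a barrier is counted from the reactant at its lowest located minimum.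

I commit to the bare number: the calculation gives an 11.8 kcal/mol barrier at ωB97M-V/def2-TZVP//B3LYP-D3(BJ)/def2-SVP in the gas phase, in electronic energy, above the reactant at its lowest located minimum. The blind forecast of 24.0 kcal/mol for the barrier in electronic energy above the reactant at its lowest located minimum at ωB97M-V/def2-TZVP//B3LYP-D3(BJ)/def2-SVP in the gas phase proved 12.2 kcal/mol too high.

I go on through the kinds of energy. With the vibrational ground state included I write a 9.7 kcal/mol barrier at ωB97M-V/def2-TZVP//B3LYP-D3(BJ)/def2-SVP in the gas phase, in electronic energy with zero-point energy, above the reactant at its lowest located minimum. Enthalpy comes out as a 10.0 kcal/mol barrier at ωB97M-V/def2-TZVP//B3LYP-D3(BJ)/def2-SVP in the gas phase, in enthalpy, above the reactant at its lowest located minimum. Free energy stands at a 9.5 kcal/mol barrier at ωB97M-V/def2-TZVP//B3LYP-D3(BJ)/def2-SVP in the gas phase, in free energy (harmonic, 1 atm), above the reactant at its lowest located minimum. I treat the soft vibrations differently and note a 9.5 kcal/mol barrier at ωB97M-V/def2-TZVP//B3LYP-D3(BJ)/def2-SVP in the gas phase, in free energy (low modes after Grimme, 1 atm), above the reactant at its lowest located minimum.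

The standard state of a free energy for a dissolved substance is the fixed reference concentration at which that substance is counted. I change to that reference and have a 9.5 kcal/mol barrier at ωB97M-V/def2-TZVP//B3LYP-D3(BJ)/def2-SVP in the gas phase, in free energy (harmonic, 1 M), above the reactant at its lowest located minimum. Keeping it and the treatment of soft vibrations, I have a 9.5 kcal/mol barrier at ωB97M-V/def2-TZVP//B3LYP-D3(BJ)/def2-SVP in the gas phase, in free energy (low modes after Grimme, 1 M), above the reactant at its lowest located minimum.

Where does the count begin? One molecule enters this step, so I have one thing to check. The path has its own starting end, and the calculation places there an 11.8 kcal/mol barrier at ωB97M-V/def2-TZVP//B3LYP-D3(BJ)/def2-SVP in the gas phase, in electronic energy, above the minimum at the reactant end of the path.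

Now I turn to where the step leads. I note a -29.8 kcal/mol reaction energy at B3LYP-D3(BJ)/def2-SVP in the gas phase, in electronic energy, between the minima at the two ends of the path. I also note a -32.0 kcal/mol reaction energy at ωB97M-V/def2-TZVP//B3LYP-D3(BJ)/def2-SVP in the gas phase, in electronic energy, between the minima at the two ends of the path. The step ends with a -32.4 kcal/mol reaction energy at ωB97M-V/def2-TZVP//B3LYP-D3(BJ)/def2-SVP in the gas phase, in electronic energy, between the separate, relaxed molecules of the two sides. The blind forecast of -47.0 kcal/mol for the reaction energy in electronic energy between the separate, relaxed molecules of the two sides at ωB97M-V/def2-TZVP//B3LYP-D3(BJ)/def2-SVP in the gas phase proved 14.6 kcal/mol too low.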